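Which groups sit on or next to the reacting atoms? In the reaction as drawn, `COc1ccccc1[C:8](=[CH2:1])[CH2:2][S@+:9](C)[CH2-:7]>>COc1ccccc1[C:8]([CH2:1][CH2:7][S:9]C)=[CH2:2]`, C8 is an alkene carbon that carries an aryl ring with a methoxy group ortho to C8. C8 is double-bonded to the methylene end C1 and single-bonded to the methylene C2. C2 is joined to the sulfur S9.

As drawn, from left to right, this step is a [2,3]-sigmatropic rearrangement of an allylic sulfonium or ammonium ylide.

What makes the reactant an ylide? S9 bears a positive formal charge and a methyl group. Its neighbour, the methylene C7, bears a negative formal charge, and the molecule as a whole is neutral.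

Which bonds change? The bond C1-C7 forms, joining the two methylene carbons, and C2-S9 breaks. C8-C2 rises to a double bond, and C1-C8 drops to a single bond. At the saddle point, C1, C8, C2, S9 and C7 form a ring of five atoms.

What is new in the product? `[CH2:2]=[C:8]([CH2:1][CH2:7][S:9]C)c1ccccc1OC` is an uncharged sulfide: a two-carbon chain of C1 and C7 links C8 to S9, and C2 is a terminal alkene methylene.

In this class one molecule passes through the saddle point; its barriers here are measured from the reactant at its lowest located minimum, at B3LYP-D3(BJ)/def2-SVP, gas phase, on that level's own geometries and harmonic frequencies. The zero-point energy is the vibrational energy left at absolute zero; the saddle point's share less the starting point's is added to the electronic barrier. This step's correction, -0.9 kcal/mol, is the barrier with zero-point energy, 1.8 kcal/mol, less the electronic barrier, 2.7 kcal/mol. In the 67 steps counted for this class the median correction is -0.9 kcal/mol, four in five from -1.5 kcal/mol to -0.6 kcal/mol; this step's correction lies inside that range. An estimate for a further step of the class: its electronic barrier with 0.9 kcal/mol taken off, give or take 0.6 kcal/mol; at least four counted steps in five bear that out. Here: 2.7 kcal/mol less 0.9 kcal/mol leaves 1.8 kcal/mol, against 1.8 kcal/mol computed: 0.0 kcal/mol apart, inside the margin.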